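Let us put the reactant on the board and simply read it: `N[C:9](C(O)C[CH3:6])=[O:8]`. C9 is the carbonyl carbon of a primary amide; it carries the amino group, the double bond to O8, and a carbon that bears a hydroxyl group. That carbinol carbon is bonded to one methylene group, and the methylene group is bonded to C6, the terminal methyl carbon. H6 is one of the hydrogens on C6. The product is `N[C:9]1([OH:8])C(O)C[CH2:6]1`, a four-membered carbon ring in which C9 holds both the amino group and a new hydroxyl group.

The bookkeeping is short. C6-H6 breaks. O8-H6 forms. C6-C9 forms, and that closes the ring. C9-O8 drops to a single bond. The reacting atoms H6, C6, C9 and O8 make up a ring of four atoms at the transition state.

What would we say with nothing but this drawing? The forecaster reasoned that nothing in the molecule helps the shift. It thought that the methyl hydrogen is not acidic, and it thought that the nitrogen lone pair deactivates the carbonyl carbon toward attack. It also expected sharp angles at C6 and C9, so the climb should be very costly. The forecaster judged that the product sits above the reactant, so the transition state should be late. On the sequence, it reasoned that the oxygen lone pair pulls on H6, so C6-H6 should lengthen before anything else. The forecaster pictured C6 turning carbanion-like, and it expected C6-C9 to close only then. The path should thus run in two stages, hydrogen motion and then ring closure.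

Now we walk the computed path from the reactant end. Two conventions go on the side of the board: energies are given in electronic energy at B3LYP-D3(BJ)/def2-SVP in the gas phase, unless something else is named, and a barrier is counted from the minimum at the reactant end of the path, and the bond orders are of Wiberg's kind, in the IAO basis.

We stop on the way up and look at where H6 stands between its two partners, and at the gap between C6 and C9: 26% into the stretch of the path in which the bonds change, the electronic energy at B3LYP-D3(BJ)/def2-SVP in the gas phase stands at 85.0 kcal/mol above the minimum at the reactant end of the path; C6-C9 is 2.40 Å long (bond order 0.19), O8-H6 is 1.08 Å long (0.55), C6-H6 is 1.79 Å long (0.25).

Where is the top? In the calculation the transition state lies at 28% of the stretch of the path in which the bonds change. The climb to it comes out as a barrier in electronic energy above the minimum at the reactant end of the path at B3LYP-D3(BJ)/def2-SVP in the gas phase that comes to 85.2 kcal/mol. On the same geometries we also have a barrier in electronic energy above the minimum at the reactant end of the path at ωB97M-V/def2-TZVP//B3LYP-D3(BJ)/def2-SVP in the gas phase that comes to 84.8 kcal/mol. As for the height, the blind forecast of 84.0 kcal/mol for the barrier in electronic energy above the minimum at the reactant end of the path at B3LYP-D3(BJ)/def2-SVP in the gas phase came out 1.2 kcal/mol too low, which counts as a hit. Concerning the place of the saddle point, the blind forecast that the transition state would be late does not hold: judged by how far the bond changes have come, the transition state is central.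

Beyond the top, the thing to watch is the carbon-carbon contact that makes the ring, with a glance at what is left between C6 and H6: 73% into the stretch of the path in which the bonds change, the electronic energy at B3LYP-D3(BJ)/def2-SVP in the gas phase stands at 68.3 kcal/mol above the minimum at the reactant end of the path; C6-C9 is 2.07 Å long (bond order 0.69), O8-H6 is 0.97 Å long (0.83), C6-H6 is 2.31 Å long (0.01).

Which bond changes when? For the two bonds to hydrogen, along the path C6-H6 and O8-H6 change together. The midpoints locate this: C6-H6 is half changed at 19% of the stretch of the path in which the bonds change, and C6-C9 is half changed at 43% of that stretch. The blind forecast that C6-H6 would change before C6-C9 along the path holds: along the path C6-C9 lags behind C6-H6. That leaves the number of stages, where the forecast that the path would run in two stages does not hold: along the path the bonds change in one stage.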